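Read as drawn, the two reactions are `CC[N-:3]/[N+:5](C)=[N:4]/C.C[C:7]#[C:9]C>>CC[N:3]1[N:5](C)[N:4](C)[C:7](C)=[C:9]1C` for the ethyl member and `COC(=O)[N-:3]/[N+:5](C)=[N:4]/C.C[C:7]#[C:9]C>>COC(=O)[N:3]1[N:5](C)[N:4](C)[C:7](C)=[C:9]1C` for the methoxycarbonyl member. Both start from a chain of three nitrogens. N5 stands in the middle and carries a methyl group and a formal positive charge. N4 at one end carries a methyl group and is drawn double-bonded to N5. N3 at the other end carries a formal negative charge and the group that varies. The alkyne has a methyl group on each of C7 and C9. N4-C7 and N3-C9 form, N4-N5 drops to a single bond, C7-C9 drops from a triple to a double bond, and each drawn product holds a five-membered ring. The one change therefore sits directly on an atom that gains a bond: ethyl in one member, methoxycarbonyl in the other.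

The forecaster reasoned that the alkyne would be a poor partner for either dipole. It argued that the outcome would depend on how well the filled orbital on N3 could push into the empty orbital of the alkyne. The ethyl group was thought to leave the charge localized on N3 and that orbital high in energy. The carbonyl of the methoxycarbonyl group should pull density away from N3 and lower that orbital. The forecaster reasoned that this conjugation would also be partly sacrificed on bonding to C9, adding a distortion cost. The forecaster concluded that the ethyl member would have the lower barrier and that these two effects would set the gap.

The setting, unless another is named: electronic energy, ωB97M-V/def2-TZVP//B3LYP-D3(BJ)/def2-SVP, the gas phase, with a barrier measured from the separated molecules. On the order of the two members, the blind forecast that the ethyl member would have the lower barrier does not hold: the barrier in electronic energy above the separated molecules at ωB97M-V/def2-TZVP//B3LYP-D3(BJ)/def2-SVP in the gas phase for the ethyl member, 30.0 kcal/mol, is higher than that for the methoxycarbonyl member, 16.7 kcal/mol. For the size of the gap, the blind forecast of 4.0 kcal/mol for the gap by which the ethyl member would lie below the other, both barriers taken in electronic energy above the separated molecules at ωB97M-V/def2-TZVP//B3LYP-D3(BJ)/def2-SVP in the gas phase, came out 17.3 kcal/mol too large. The barrier in electronic energy above the separated molecules at ωB97M-V/def2-TZVP//B3LYP-D3(BJ)/def2-SVP in the gas phase of the ethyl member lies 13.3 kcal/mol above that of the methoxycarbonyl member.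

Each member's transition state comes next, with the reacting atoms in a ring of five. The varied group stands on N3. The new bond at that atom is N3-C9, and its partner is N4-C7. The optimised structures show N4-C7 at 2.18 Å and N3-C9 at 2.18 Å at the transition state of the ethyl member, and N4-C7 at 2.14 Å and N3-C9 at 2.19 Å at the transition state of the methoxycarbonyl member. By bond order is meant the Wiberg bond order in the IAO basis, at B3LYP-D3(BJ)/def2-SVP. With that meaning fixed, the two members are about the same in the N3-C9 distance, the mean share of their change in bond order that the two forming bonds have made and the synchronicity, all at the transition state. N4-C7 at the transition state of the methoxycarbonyl member, 2.14 Å, is shorter than that bond at the transition state of the ethyl member, 2.18 Å. Within each member, N4-C7 and N3-C9 are about equally far along at the transition state of the ethyl member, and N4-C7 and N3-C9 are about equally far along at the transition state of the methoxycarbonyl member. Along the path, the transition state is early in both members.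

The last question is where the step ends, with the five-membered ring closed: the reaction energy in electronic energy between the separate, relaxed molecules of the two sides at ωB97M-V/def2-TZVP//B3LYP-D3(BJ)/def2-SVP in the gas phase for the ethyl member, -53.0 kcal/mol, is higher than that for the methoxycarbonyl member, -63.1 kcal/mol. For comparison, the barrier in electronic energy above the separated molecules at B3LYP-D3(BJ)/def2-SVP in the gas phase for the methoxycarbonyl member, 9.7 kcal/mol, is lower than that for the ethyl member, 25.2 kcal/mol.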